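`COC(=O)[c:1]1[n:4][n:10][cH:9][n:3][n:7]1.Cl[C:8]#[CH:2]`

C1-C2 and C9-C8 are the two bonds to be made in `COC(=O)[c:1]1[n:4][n:10][cH:9][n:3][n:7]1.Cl[C:8]#[CH:2]>>COC(=O)[C@:1]12[N:4]=[N:10][C@H:9]([N:3]=[N:7]1)[C:8](Cl)=[CH:2]2`. As drawn, from left to right, this step is a Diels-Alder reaction of an azine with an alkyne.

What are the two molecules? The azine is a six-membered ring of C1, N4, N10, C9, N3 and N7, with its two carbons opposite each other. C1 carries the methyl ester group and C9 a hydrogen. The alkyne is chloroethyne: C8 carries the chlorine and C2 a hydrogen.

Which atoms pair up? C2, the alkyne carbon with the hydrogen, bonds to the ring carbon C1. C8, the alkyne carbon with the chlorine, bonds to the ring carbon C9.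

What becomes of the bonds already present? Nothing is drawn as breaking. C2-C8 drops from a triple to a double bond. C1-N4, C1-N7, N10-C9 and N3-C9 each drop to a single bond, and N4-N10 and N7-N3 each rise to a double bond.

What is new in the product? It has a bicyclic skeleton: C1 and C9 are bridgeheads, linked by three two-atom bridges, N4-N10, N7-N3 and C2-C8. C1 now holds the ester group, N4, N7 and C2; C9 holds its hydrogen, N10, N3 and C8.

The geometries come from B3LYP-D3(BJ)/def2-SVP; the barriers, electronic energies in the gas phase, count from the separated molecules. The barrier of this step: 12.4 kcal/mol at B3LYP-D3(BJ)/def2-SVP; 15.0 kcal/mol at B3LYP-D3(BJ)/def2-TZVP; the move, +2.6 kcal/mol. The moves of 182 steps computed alike in its class have the median +3.0 kcal/mol; eight of ten of those steps lie between +2.5 kcal/mol and +4.0 kcal/mol: this step lies inside that span. What carries over to a next step computed alike is the barrier at B3LYP-D3(BJ)/def2-SVP plus the class's median, with an allowance of 1.0 kcal/mol, as an estimate of the barrier at B3LYP-D3(BJ)/def2-TZVP: in the class itself that held for eight of ten or more of the steps. By themselves this step's two barriers differ by 2.6 kcal/mol; once the median is added the distance is 0.4 kcal/mol (the sum: 15.4 kcal/mol): within the allowance. This step belongs to the 182 steps counted.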